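Which bonds are new, and which are gone, when the two reactants of this step become one product? In `C/[N+:1]([CH2-:8])=[CH:5]\C#N` a cyano group sits on C5 and a methyl group on N1; N1 carries the formal positive charge and C8, a methylene end, the formal negative charge. In `NC(=O)[CH:4]=[CH2:7]` a carbamoyl group sits on C4, and C7 is the methylene end of the double bond C7-C4. The product side holds one molecule, `C[N:1]1[CH2:8][C@H:4](C(N)=O)[CH2:7][C@@H:5]1C#N`. As drawn, from left to right, this step is a 1,3-dipolar cycloaddition of an azomethine ylide to an alkene. Two new carbon-carbon bonds appear. C5-C7 forms between the carbon bearing the cyano group and the methylene end of the alkene. C8-C4 forms between the negatively charged methylene end and the carbon bearing the carbamoyl group. The product is a saturated five-membered ring containing one nitrogen. C7-C4 drops to a single bond. The carbon-nitrogen double bond of the charged reactant is a single bond in the product, and neither formal charge remains. As drawn, no two bonded atoms part. C4 and C5 each carry a drawn stereo mark in the product, and C7 and C8 are its methylene groups. Throughout this class two molecules become one; for both reaction energies the reactant side's energy is taken off the product side's: a difference between the separate, relaxed molecules of the two sides; geometries, harmonic frequencies and energies are all computed at B3LYP-D3(BJ)/def2-SVP in the gas phase; each species counts as an ideal gas at 1 atm, 298.15 K. This step's reaction energy: -59.3 kcal/mol in electronic energy, -40.2 kcal/mol in free energy; the correction is +19.1 kcal/mol. By itself the entropy term is +15.0 kcal/mol: of two molecules' translation and rotation only one molecule's is left in the product; beside the entropy term stands +4.1 kcal/mol of zero-point energy and thermal enthalpy. For the 22,021 computed steps of whatever class in which two molecules become one, the largest with 28 non-hydrogen atoms, around a median of +18.1 kcal/mol, four in five of the corrections lie from +16.1 kcal/mol to +19.7 kcal/mol; a step of an unknown class can go by this: add 18.1 kcal/mol to its electronic reaction energy, give or take 2.0 kcal/mol. That margin comes from the classes counted, most of them cycloadditions, and does not hold for every class: many steps that join two molecules add only about 15 kcal/mol. Within the class, over 449 counted steps, the correction has its median at +18.7 kcal/mol; +17.6 kcal/mol to +19.7 kcal/mol holds four of five; the step told here stands inside that range. Knowing the class sharpens the estimate: add 18.7 kcal/mol to the electronic reaction energy of a further step to reach the one in free energy, margin 1.1 kcal/mol (how far that range reaches from its median); the two margins come from how far the corrections scatter; the error of the level itself is in neither. On this step, by the count of molecules alone, -59.3 kcal/mol plus 18.1 kcal/mol gives -41.2 kcal/mol, 1.0 kcal/mol from the computed -40.2 kcal/mol: inside the count's margin of 2.0 kcal/mol. The class's rule, worked likewise: -59.3 kcal/mol plus 18.7 kcal/mol gives -40.6 kcal/mol, 0.4 kcal/mol from the computed -40.2 kcal/mol, inside the class's margin of 1.1 kcal/mol; the nearer estimate is the class's.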